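`C1N(/C(SC1=O)=[C:8](/[C:3](=[O:5])[NH:1][c:7]1[n:2]c(-c2c(oc3ccccc3c2)=O)cs1)[C:6]#N)c1ccccc1`

On both sides of this step every atom keeps its partners: the thiazole ring still carries its coumarin, the thiazolidinone ring still carries its phenyl group, and the nitrile stays on C8. Here is the molecule, drawn alike at both ends: `C1N(/C(SC1=O)=[C:8](/[C:3](=[O:5])[NH:1][c:7]1[n:2]c(-c2c(oc3ccccc3c2)=O)cs1)[C:6]#N)c1ccccc1`. We read the moving part straight off it, C3-N1, the link between the carbonyl carbon C3 and the nitrogen N1, which bears H1 and the thiazole carbon C7. What happens here is a rotation about the carbon-nitrogen bond in an N-aryl amide. We follow H1 and C7 as they swing past O5. The neural network potential OrbMol v2 provided both geometries and energies.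

The forecaster had the drawing, the type of step and a note on the start, and no number. It reasoned that the partial double bond at C3-N1 had to break as the lone pair on N1 turned out of conjugation with the carbonyl, and that the thiazole ring, made electron-poor by N2, competed for that pair through C7. It also judged that the push-pull alkene at C8, fed by the sulfur and nitrogen of the thiazolidinone, pushed density into the carbonyl, which then demanded less from N1, and it set the barrier somewhat below that of a simple amide, though still substantial given the gas phase and the contacts lost with the flat arrangement. It took the start as the usual arrangement, with C7 beside O5, a favourable contact between the thiazole sulfur and O5, and the ring held away from the crowded C8. In the end form it pictured the thiazole ring against C8 and its neighbours, forced to twist and stripped of those contacts, at a cost above that of a simple anilide. At the saddle it saw N1 pyramidalise and give up its donation into the carbonyl, which stretched C3-N1.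

Now we put the calculation on the board, geometry first and energies after. The side of O5 is held by C7 at the start and by H1 at the end. We write the torsions next. The torsion O5-C3-N1-H1 is about 180° at the start, 72° at the saddle point and about 15° at the end, and at the start the torsion angle O5-C3-N1-C7 is about 0°, at the transition state -62°, at the end about -150°. At the saddle point both groups on N1 lean toward O5, one on each face of the carbonyl plane. At the start C3-N1 is 1.36 Å, at the transition state 1.44 Å, at the end 1.38 Å. C3-O5 passes from 1.23 Å through 1.21 Å at the transition state to 1.22 Å. Then we turn to N1 and the planes on either side of it. The angle sum at N1 reads about 345° at the saddle point, against 360° at the start and 358° at the end. The tilt about N1-C7, counted from flat, reads about 30° at the transition state, against about 0° at the start and about 20° at the end. At the saddle point the tilt about C8-C3, counted from flat, comes to about 5°; it is about 0° at the start and about 30° at the end.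

With the shapes in hand, we move to the energies. Values are gas-phase electronic energy, measured from the first minimum, except where stated. The climb over the top costs an 18.0 kcal/mol barrier in electronic energy. The barrier belongs to one starting conformer. The end lies 8.9 kcal/mol above the start in electronic energy. We also read off a return barrier of 9.1 kcal/mol in electronic energy. Only one of the two ways over the top was followed. Adding heat and entropy terms, we write 17.5 kcal/mol as the free energy of activation at 298 K and one atmosphere (low modes treated after Grimme). The free energy of the step at 298 K comes to 8.5 kcal/mol. OrbMol v2 was built to copy ωB97M-V/def2-TZVPD. Now we hold the forecast against these figures. For the barrier in electronic energy the forecast stood at 15.0 kcal/mol, 3.0 kcal/mol too low. The forecast of 5.0 kcal/mol for the end minus the start in electronic energy was 3.9 kcal/mol too low. For the axis at the transition state the guess, 1.44 Å, equals what was computed.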